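The bonds to make in `[CH:5]#[N+:3][CH2-:8].CS(=O)(=O)/[CH:6]=[CH:7]/C>>CS(=O)(=O)[C@@H:6]1[CH2:8][N:3]=[CH:5][C@H:7]1C` are C5-C7 and C8-C6, and C7-C6 drops to a single bond. Nothing comes apart entirely: every atom on the left stays attached to its neighbours on the right.

What are you starting from? On one side you have a chain of three heavy atoms, C5, N3 and C8. C5 carries one hydrogen and a triple bond to N3. C8 is a methylene end, and as drawn N3 bears a formal positive charge and C8 a formal negative one. On the other side you have an alkene, with C6 and C7 joined by a double bond. C6 bears the methylsulfonyl group and C7 a methyl group.

Which end goes to which carbon? Read the labels on the product. C6, with its sulfonyl group, is joined to C8, the methylene end. C7, with its methyl group, is joined to C5, the end that carries one hydrogen. The two new bonds share no atom: one runs from each end of the chain to one carbon of the alkene. Walk round the product and you pass C6, C8, N3, C5 and C7 and come back to C6, so the ring has five members, four carbons and one nitrogen.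

What happens along the chain? C5 and N3 are joined by a triple bond on the left and by a double bond on the right. N3 and C8 are joined by a single bond on both sides as drawn, and the product carries no formal charges. The sulfonyl group and the methyl group each stay on their carbon.

This is one reaction step, with one saddle point between the partners and the ring. How high is that saddle point?

Energies are electronic, at B3LYP-D3(BJ)/def2-SVP; the barrier is counted from the complex of the two partners; each number in a solvent rests on single points at the gas-phase geometries and is set against the gas phase; 0.5 kcal/mol or less counts as about the same. The calculation gives this step a barrier of 5.2 kcal/mol in the gas phase. For acetonitrile, the conductor-like model lowers the barrier by 0.4 kcal/mol; SMD leaves it unchanged to the tenth of a kcal/mol: both count as about the same as in the gas phase. For toluene, the conductor-like model lowers the barrier by 0.2 kcal/mol; SMD lowers it by 0.2 kcal/mol: both count as about the same as in the gas phase. Acetonitrile and toluene leave the barrier about where the other does, 0.2 kcal/mol apart, both in the conductor-like model. The charges are IAO charges. The labelled atoms are C5, N3 and C8 of the chain and C6 and C7 of the alkene, and at them C5-C7 and C8-C6 form and C7-C6 drops to a single bond. Signs aside, the labelled atoms bear about as much charge at the transition state as at the reactant end of the path. Take 100 steps computed alike whose labelled atoms bear about as much charge, signs aside, at the transition state: acetonitrile in the conductor-like model lowers the barrier in 51 of them, leaves it about the same in 33 and raises it in 16; this step is among the 33 with about the same barrier; in SMD acetonitrile leaves this step's barrier about the same.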